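What can be read off the drawing before any number is asked for? The reactant is `C/C=[C:7](\O)[C:6](C)(O)[OH:2]`. C6 carries a methyl group, two hydroxyl groups and the bond to C7. One of those hydroxyl groups is O2 with its hydrogen H2. C7 is one end of a carbon-carbon double bond and bears a hydroxyl group of its own; the other alkene carbon holds a methyl group.

Which bonds have to change? The products are `C[C:6](O)=[O:2]` and `C/C=[CH:7]\O`. C6-C7 breaks, and so one molecule becomes two. O2-H2 breaks and C7-H2 forms, which places the hydrogen on the alkene carbon. C6-O2 rises to a double bond. The four atoms C6, O2, H2 and C7 make up the ring of the transition state.

What would one expect from this alone? The forecaster reasoned that making a carboxylic acid out of the diol carbon should help the step. It thought that C7 could accept the proton readily, and, mistakenly, that the electrons of the breaking carbon-carbon bond could feed the new carbonyl group; when C7 takes a proton, those electrons go with C7, and the carbonyl group is fed from O2. The forecaster argued that the four-membered ring would force a bent hydrogen transfer and keep the barrier from being small. For the geometry, the forecaster pictured the proton stretched away from O2 while its bond to C7 was long and only partly made. It reasoned that a short, stiff bond to oxygen should give up its bond order on a moderate stretch, so it expected the breaking bond to hydrogen to be further along than the forming one.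

How long are the three bonds at the saddle point? The calculation gives lengths of 1.42 Å for C7-H2 and 1.25 Å for O2-H2 and 2.05 Å for C6-C7 at the transition state. On the forming bond to hydrogen: the forecast of 1.38 Å for C7-H2 came out 0.04 Å too short, which counts as a hit. On the breaking one: the forecast of 1.28 Å for O2-H2 came out 0.03 Å too long, which counts as a hit.

Lengths alone do not say how much of each bond remains, and a measure has to be named for that: the charges are IAO charges and the bond orders are of Wiberg's kind, in the IAO basis, at B3LYP-D3(BJ)/def2-SVP on the data set's geometries. On this measure, C7-H2 stands at 39% of its change in bond order at the transition state, and O2-H2 stands at 57% of its change in bond order. For the carbon-carbon bond, C6-C7 stands at 60% of its change in bond order. On the two breaking bonds: at the transition state, C6-C7 and O2-H2 are about equally far along. On the two bonds to hydrogen: the blind forecast that O2-H2 would be further along than C7-H2 at the transition state has the numbers leaning for it: they put O2-H2 ahead, though not by enough on every measure for a firm call. Where does the whole picture stand between the two sides? By the calculation, the saddle point is central.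

How much charge sits on the ring atoms? The calculation finds C6 with a charge of 0.53 e at the transition state and O2 with a charge of -0.63 e. The other two ring atoms show H2 with a charge of 0.31 e and C7 with a charge of -0.07 e.

Only now the energies, and the convention has to be fixed beforehand: barriers are counted from the reactant as the data set optimised it on its own; unless something else is named they are given in electronic energy, in the gas phase, at B3LYP-D3/TZVP. The RGD1 data set gives the energies, at B3LYP-D3/TZVP; ours, on the set's geometries, are the bond orders and charges, at B3LYP-D3(BJ)/def2-SVP; the set assigned the saddle point to this reaction with a trained classifier, and it reports no path followed from it at a DFT level. How high is the climb? The calculation gives a barrier in electronic energy at B3LYP-D3/TZVP in the gas phase (above the reactant as the data set optimised it on its own) that comes to 72.9 kcal/mol. On that height: the blind forecast of 38.0 kcal/mol for the barrier in electronic energy at B3LYP-D3/TZVP in the gas phase (above the reactant as the data set optimised it on its own) came out 34.9 kcal/mol too low. How do the two sides compare? The calculation gives a 3.7 kcal/mol reaction energy in electronic energy at B3LYP-D3/TZVP in the gas phase (between the molecules of the two sides, each as the data set optimised it on its own). For the way back it gives a 69.3 kcal/mol reverse barrier in electronic energy at B3LYP-D3/TZVP in the gas phase (above the separate products, each as the data set optimised it on its own).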